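`O=C1CC[N+:7](=[CH2:9])[N-:1]1.FC(F)(F)c1ccc([C:4]#[CH:8])cc1>>O=C1CC[N:7]2[CH2:9][C:4](c3ccc(C(F)(F)F)cc3)=[CH:8][N:1]12`

`O=C1CC[N+:7](=[CH2:9])[N-:1]1.COB(OC)[C:4]#[CH:8]>>COB(OC)[C:4]1=[CH:8][N:1]2C(=O)CC[N:7]2[CH2:9]1`

The pair shown is made of two reactions of a single class: each time, from left to right as drawn, a 1,3-dipolar cycloaddition of an azomethine imine to an alkyne.

One group separates the two reactions: on the alkyne carbon C4, the 4-(trifluoromethyl)phenyl member carries a 4-(trifluoromethyl)phenyl group and the dimethoxyboryl member a dimethoxyboryl group. Two molecules stand on the left-hand side of each reaction. One is the azomethine imine, common to both members: a five-membered ring holding N1 and N7, with a carbonyl carbon bonded to N1 and a methylene end, C9, double-bonded to N7 outside the ring. N7 bears the positive formal charge and N1 the negative one. The other is a terminal alkyne, with C4 triple-bonded to C8 and a hydrogen on C8. One bicyclic molecule stands on the right-hand side of each reaction. Two bonds form in both members, C9-C4 and N1-C8. They close a second five-membered ring of N1, N7, C9, C4 and C8, which shares its two nitrogens with the first ring. C9-N7 drops to a single bond, C4-C8 drops to a double bond, and the two formal charges are gone. The changed group sits on C4 on each side, directly on an atom whose bonds change. In the 4-(trifluoromethyl)phenyl member a ring carbon is bonded to C4, and the trifluoromethyl group stands on the opposite ring carbon, further off. In the dimethoxyboryl member boron is bonded to C4 and carries the two methoxy groups.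

What is compared throughout is the reaction energy at B3LYP-D3(BJ)/def2-SVP in the gas phase; either member's reaction energy is a difference between the separate, relaxed molecules of the two sides: right-hand side less left-hand side; the structures of reactants and products were optimised once, at B3LYP-D3(BJ)/def2-SVP, and their harmonic frequencies come from that level too; reaction energies are ranked with their signs, the more negative being the lower, and not ranked at 1.0 kcal/mol or less apart; in the free energies the temperature is 298.15 K and each molecule is an ideal gas at 1 atm; two molecules end as one in both reactions: translation and rotation are given up for vibration, a loss of entropy that the free energy counts and the electronic energy does not. The reaction energies in electronic energy are -62.8 kcal/mol (the 4-(trifluoromethyl)phenyl member) and -58.9 kcal/mol (the dimethoxyboryl member); the difference comes to 3.9 kcal/mol, and the lower value belongs to the 4-(trifluoromethyl)phenyl member. Taken in free energy, the reaction energy is -44.5 kcal/mol in the 4-(trifluoromethyl)phenyl member's case and -39.9 kcal/mol in the dimethoxyboryl member's, so that the 4-(trifluoromethyl)phenyl member lies 4.6 kcal/mol lower. The difference, the dimethoxyboryl member's reaction energy less the 4-(trifluoromethyl)phenyl member's, is itself a reaction energy: that of a formal exchange, the dimethoxyboryl member's reaction run forwards and the 4-(trifluoromethyl)phenyl member's run backwards. On going from electronic energy to free energy the reaction energy of the 4-(trifluoromethyl)phenyl member shifts by +18.3 kcal/mol, the one of the dimethoxyboryl member by +19.0 kcal/mol; the difference between the two changes by 0.7 kcal/mol, from +3.9 kcal/mol to +4.6 kcal/mol. For this class the count runs over 263 pairs, which draw on 257 reactions: by size, reaction energies shift by 18.0 kcal/mol in the median and differences change by 0.5 kcal/mol; eight in ten differences change by no more than 1.0 kcal/mol; for the 197 pairs that can be ranked in electronic energy, the ranking in free energy is the same in 194, reversed in none and too close to call in 3; the pairs counted for the class include this pair. Given a further pair from this class, take the difference in free energy to be its value in electronic energy: within 1.0 kcal/mol of that value eight times out of ten; of the 197 ranked pairs the ranking survives in 194; a difference changes by 0.5 kcal/mol in the median, a reaction energy on its own shifts by 18.0 kcal/mol: at least twice as much; whether the harmonic treatment is right in itself, these counts do not say. For this pair the rule is off by 0.7 kcal/mol, a miss within the 1.0 kcal/mol that covers eight pairs in ten; the 4-(trifluoromethyl)phenyl member stays the lower member, in electronic energy and in free energy.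

How often such an estimate holds was counted on some computed cases of the class; for further cases it may hold less often.

The electronic reaction energies are better taken from ωB97M-V/def2-TZVP, which on the same geometries gives -59.7 kcal/mol for the 4-(trifluoromethyl)phenyl member and -56.3 kcal/mol for the dimethoxyboryl member.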